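We start with what the forecaster could see: the structures, the bonds that change, the level, the medium and what was asked. It could see no number of the calculation. So let us put up what it had, the step `C/[C:3](=[N:4]\N)[CH:1](N)[C:8]#N>>C/[C:3]([N:4](N)[C:8]#N)=[CH:1]\N`, and read it as drawn.

On the left, C1 carries an amino group, the cyano carbon C8 and C3. C3 carries a methyl group and a double bond to N4, and N4 carries an amino group. On the right, the cyano carbon C8 is bound to N4, which keeps its amino group, and C1 and C3 share the double bond. N4-C8 forms, C1-C8 breaks, C3-N4 drops to a single bond, and C1-C3 rises to a double bond. The reacting atoms C1, C3, N4 and C8 form a ring of four atoms at the transition state.

The forecaster reasoned that a concerted shift of the cyano group across this frame would get scant orbital help. It pictured a cyanide held between the ends of a cationic fragment spanning C1, C3 and N4. It expected the amino groups on C1 and N4 to stabilise that positive charge at either end. The forecaster judged a four-membered geometry a poor home for a linear cyano group. The forecaster reasoned that the barrier should stay beneath a full heterolytic dissociation. The forecaster judged the two ends to be of comparable stability, and it expected a roughly symmetric transition state. The forecaster expected C1-C8 to be stretched and N4-C8 to be slightly shorter than C1-C8, because nitrogen is the smaller atom. It concluded that the transition state should lie central along the path.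

Now we turn to the calculation, and we fix the convention for its energies: the level is ωB97M-V/def2-TZVP//B3LYP-D3(BJ)/def2-SVP in the gas phase and the energies are given in electronic energy, unless something else is named; a barrier is counted from the minimum at the reactant end of the path. As for the course of the step, the path runs in one stage. We take the height of that path across three functionals. Keeping the structures of the saddle point and of the minima on both sides as B3LYP-D3(BJ)/def2-SVP gave them, the barrier in electronic energy above the minimum at the reactant end of the path in the gas phase is 59.0 kcal/mol at B3LYP-D3(BJ)/def2-SVP, 64.0 kcal/mol at M06-2X/def2-TZVP and 63.9 kcal/mol at ωB97M-V/def2-TZVP. The blind forecast of 45.0 kcal/mol for the barrier in electronic energy above the minimum at the reactant end of the path at ωB97M-V/def2-TZVP//B3LYP-D3(BJ)/def2-SVP in the gas phase lies 18.9 kcal/mol under the calculated value. The step closes with a reaction energy of 11.6 kcal/mol in electronic energy between the minima at the two ends of the path at ωB97M-V/def2-TZVP//B3LYP-D3(BJ)/def2-SVP in the gas phase. At this level the step is more uphill than the forecaster's guess of comparable stability suggested.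

Let us look at the new bond on the board. The optimised structures give an N4-C8 distance of 1.34 Å at the product end of the path and an N4-C8 distance of 1.52 Å at the transition state. The forecast of 1.95 Å for N4-C8 is 0.43 Å longer than the calculated value.

The old bond is the next item. Here we have a C1-C8 distance of 1.48 Å at the reactant end of the path and a C1-C8 distance of 1.88 Å at the transition state. The forecast of 2.05 Å for C1-C8 is 0.17 Å longer than the calculated value.

We want the electrons as well as the distances, and one definition covers them: bond orders are Wiberg bond orders in the IAO basis and charges are IAO charges, at B3LYP-D3(BJ)/def2-SVP. The two bonds to the cyano carbon carry an N4-C8 bond order of 0.82 at the transition state and a C1-C8 bond order of 0.51. The two bonds of the frame carry a C1-C3 bond order of 1.17 and a C3-N4 bond order of 1.42.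

We go round the ring atom by atom for the charges. The calculation has N4 with a charge of -0.17 e at the reactant end of the path and N4 with a charge of 0.00 e at the transition state. Beside that atom we write C8 with a charge of 0.14 e at the reactant end of the path and C8 with a charge of 0.09 e at the transition state. On the board we also note C1 with a charge of -0.03 e at the reactant end of the path and C1 with a charge of -0.10 e at the transition state.

How far have the two bonds come? N4-C8 has covered 69% of the way to its product bond order, and C1-C8 has covered 50% of the way to its product bond order. The two forming and breaking bonds have made 59% of their change in bond order on average. We add a synchronicity of 0.84 at the transition state to the board. The blind forecast that the transition state would be central holds: this is a central transition state.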